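The frontier orbital energies of the two partners in `COC[S-:8].C[S:4][S:5]c1ccccc1Cl>>COC[S:8][S:4]C.Clc1ccccc1[S-:5]` are the place to begin. Partner A is `COC[S-:8]`, which bears S8, and partner B is `C[S:4][S:5]c1ccccc1Cl`, which bears S4 and S5. The calculation places the HOMO of partner A at -5.1 eV at B3LYP-D3(BJ)/ma-def2-SVP (with p functions on hydrogen) and the LUMO of partner A at 0.5 eV at B3LYP-D3(BJ)/ma-def2-SVP (with p functions on hydrogen). Partner B has the HOMO of partner B at -6.7 eV at B3LYP-D3(BJ)/ma-def2-SVP (with p functions on hydrogen) and the LUMO of partner B at -1.8 eV at B3LYP-D3(BJ)/ma-def2-SVP (with p functions on hydrogen). The step drawn here, read from left to right, is a thiol-disulfide exchange, in which a thiolate attacks one sulfur of a disulfide and the other sulfur leaves as a thiolate. This calculation treats one thiolate anion and one disulfide in a continuum model of the solvent, with no explicit solvent molecule and with no thiol or added base. The drawn structures name the bonds at stake: S8-S4 forms and S4-S5 breaks. Partner A carries its formal negative charge on S8, which is bonded to a methylene carbon bearing a methoxy group. In partner B, S4 carries a methyl group, and S5 stands on a benzene ring with a chlorine on the neighbouring ring carbon. On the product side, the formal negative charge stands on S5.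

Which pairing of a filled orbital with an empty one has the narrower gap? The gap from the HOMO of partner B to the LUMO of partner A at B3LYP-D3(BJ)/ma-def2-SVP (with p functions on hydrogen), 7.2 eV, is larger than the gap from the HOMO of partner A to the LUMO of partner B at B3LYP-D3(BJ)/ma-def2-SVP (with p functions on hydrogen), 3.3 eV. How much charge passes between the partners on the way to the saddle point? Charges are IAO charges and bond orders are Wiberg bond orders in the IAO basis, at B3LYP-D3(BJ)/ma-def2-SVP (with p functions on hydrogen). Partner A has given up 0.32 e of charge at the transition state, and partner B has taken up 0.32 e of charge at the transition state.

What does the geometry do along the path? The two ends of the path supply an S4-S5 distance of 2.10 Å at the reactant end of the path and an S8-S4 distance of 2.09 Å at the product end of the path. The saddle point itself has 2.73 Å for S8-S4 and 2.32 Å for S4-S5 at the transition state. The same structure carries an S8-S4 bond order of 0.31 and an S4-S5 bond order of 0.65. How far has each bond come? S8-S4 stands at 31% of its change in bond order, and S4-S5 stands at 34% of its change in bond order. The two changes run with a synchronicity of 0.96 at the transition state. Where on the path does this structure lie? The saddle point is early.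

What does it cost to bend each partner into this shape? What follows is electronic energy at ωB97M-V/def2-TZVP on geometries from B3LYP-D3(BJ)/ma-def2-SVP (with p functions on hydrogen) in a conductor-like polarizable continuum model of water, with each barrier counted from the separated molecules, wherever nothing else is named; the geometries were optimised in that medium too. For the bending itself, the electronic distortion energy of partner B at B3LYP-D3(BJ)/ma-def2-SVP (with p functions on hydrogen) in a conductor-like polarizable continuum model of water, 6.5 kcal/mol, is larger than that of partner A, 0.1 kcal/mol. Against this cost stands an electronic interaction energy of -11.0 kcal/mol between the two distorted partners at the transition state at B3LYP-D3(BJ)/ma-def2-SVP (with p functions on hydrogen) in a conductor-like polarizable continuum model of water. How high is the barrier for the whole step? The calculation gives a barrier of 2.4 kcal/mol above the separated molecules, in electronic energy at ωB97M-V/def2-TZVP//B3LYP-D3(BJ)/ma-def2-SVP (with p functions on hydrogen) in a conductor-like polarizable continuum model of water. Where does the step end? It ends with a reaction energy of -9.1 kcal/mol between the separate, relaxed molecules of the two sides, in electronic energy at ωB97M-V/def2-TZVP//B3LYP-D3(BJ)/ma-def2-SVP (with p functions on hydrogen) in a conductor-like polarizable continuum model of water.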